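Exam question: for the step `COC(=O)[c:7]1o[cH:3][cH:5][cH:8]1.CC(=O)OC[CH:9]=[O:1]>>COC(=O)[C@@:7]12O[C@@H:3]([CH:5]=[CH:8]1)[O:1][C@H:9]2COC(C)=O`, what does "the barrier" mean, and how high is it?

Two bonds form: C7-C9 joins the ring carbon bearing the ester group to the aldehyde carbon, and C3-O1 joins the other carbon beside the ring oxygen to the aldehyde oxygen. C9-O1 drops to a single bond, C7-C8 and C5-C3 each drop to a single bond, and C8-C5 rises to a double bond. The step drawn here, read from left to right, is a hetero-Diels-Alder reaction of a diene with a heterodienophile. At the transition state the reacting atoms form a ring of six atoms, and the arrangement is endo, with acetoxymethyl as the reference group.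

How high does that saddle point stand above the separated molecules? What happens to the number when the kind of energy changes, when the method changes, and when the medium changes?

A convention comes first: the level is ωB97M-V/def2-TZVP//B3LYP-D3(BJ)/def2-SVP in the gas phase, the energies are given in electronic energy and a barrier is counted from the separated molecules, unless something else is named. On that footing the step has a 21.7 kcal/mol barrier in electronic energy above the separated molecules at ωB97M-V/def2-TZVP//B3LYP-D3(BJ)/def2-SVP in the gas phase.

Now the kinds of energy, one after the other. Zero-point energy is the energy that vibrations retain even in their lowest quantum state. With it, the step has a 23.6 kcal/mol barrier in electronic energy with zero-point energy above the separated molecules at ωB97M-V/def2-TZVP//B3LYP-D3(BJ)/def2-SVP in the gas phase. Enthalpy is the next kind, and the calculation gives a 22.7 kcal/mol barrier in enthalpy above the separated molecules at ωB97M-V/def2-TZVP//B3LYP-D3(BJ)/def2-SVP in the gas phase. Free energy in the harmonic treatment comes to a 38.4 kcal/mol barrier in free energy (harmonic, 1 atm) above the separated molecules at ωB97M-V/def2-TZVP//B3LYP-D3(BJ)/def2-SVP in the gas phase. The treatment of the low modes is the next thing to exchange, which leads to a 38.7 kcal/mol barrier in free energy (low modes after Grimme, 1 atm) above the separated molecules at ωB97M-V/def2-TZVP//B3LYP-D3(BJ)/def2-SVP in the gas phase. The standard state remains, and the harmonic treatment then yields a 36.5 kcal/mol barrier in free energy (harmonic, 1 M) above the separated molecules at ωB97M-V/def2-TZVP//B3LYP-D3(BJ)/def2-SVP in the gas phase. With both of these exchanged, the step has a 36.8 kcal/mol barrier in free energy (low modes after Grimme, 1 M) above the separated molecules at ωB97M-V/def2-TZVP//B3LYP-D3(BJ)/def2-SVP in the gas phase.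

The same comparison can be made on the method that produced the geometries. At B3LYP-D3(BJ)/def2-SVP in the gas phase, electronic energy with zero-point energy in place of electronic energy raises the barrier, counted from the separated molecules, by 1.9 kcal/mol. In the same way, at B3LYP-D3(BJ)/def2-SVP in the gas phase, free energy (harmonic, 1 atm) in place of electronic energy raises the barrier, counted from the separated molecules, by 16.7 kcal/mol. For the last combination, at B3LYP-D3(BJ)/def2-SVP in the gas phase, free energy (low modes after Grimme, 1 M) in place of electronic energy raises the barrier, counted from the separated molecules, by 15.1 kcal/mol.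

Now keep the structures and exchange the method. Level after level on the same structures (the saddle point and the minima on both sides, from B3LYP-D3(BJ)/def2-SVP), the barrier in electronic energy above the separated molecules in the gas phase reads 19.9 kcal/mol at B3LYP-D3(BJ)/def2-SVP, 22.7 kcal/mol at M06-2X/def2-TZVP, 16.6 kcal/mol at PBE0-D3(BJ)/def2-SVP, 25.9 kcal/mol at ωB97X-D/def2-TZVP and 21.7 kcal/mol at ωB97M-V/def2-TZVP. Each method can also be set against the one behind the geometries. With B3LYP-D3(BJ)/def2-SVP as the reference, M06-2X/def2-TZVP//B3LYP-D3(BJ)/def2-SVP gives a barrier, counted from the separated molecules, that is 2.8 kcal/mol higher, in electronic energy in the gas phase. With B3LYP-D3(BJ)/def2-SVP as the reference, PBE0-D3(BJ)/def2-SVP//B3LYP-D3(BJ)/def2-SVP gives a barrier, counted from the separated molecules, that is 3.3 kcal/mol lower, in electronic energy in the gas phase. With B3LYP-D3(BJ)/def2-SVP as the reference, ωB97X-D/def2-TZVP//B3LYP-D3(BJ)/def2-SVP gives a barrier, counted from the separated molecules, that is 6.0 kcal/mol higher, in electronic energy in the gas phase.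

The medium is the last thing to exchange. At B3LYP-D3(BJ)/def2-SVP, in electronic energy, a conductor-like polarizable continuum model of acetonitrile in place of the gas phase raises the barrier, counted from the separated molecules, by 4.0 kcal/mol, and at B3LYP-D3(BJ)/def2-SVP, in electronic energy, the SMD (solvation model based on density) continuum model of acetonitrile in place of the gas phase raises the barrier, counted from the separated molecules, by 3.8 kcal/mol. A second pair comes next. At B3LYP-D3(BJ)/def2-SVP, in electronic energy, a conductor-like polarizable continuum model of toluene in place of the gas phase raises the barrier, counted from the separated molecules, by 2.2 kcal/mol, and at B3LYP-D3(BJ)/def2-SVP, in electronic energy, the SMD (solvation model based on density) continuum model of toluene in place of the gas phase raises the barrier, counted from the separated molecules, by 2.6 kcal/mol.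

What remains is where the step leads. The path ends with a reaction energy of 15.5 kcal/mol in electronic energy between the minima at the two ends of the path at B3LYP-D3(BJ)/def2-SVP in the gas phase. The step also carries a reaction energy of 7.9 kcal/mol in electronic energy between the minima at the two ends of the path at ωB97M-V/def2-TZVP//B3LYP-D3(BJ)/def2-SVP in the gas phase.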